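`C[c:2]1[nH][c:1](=O)[o:6][c:8]1O`

A: Four atoms carry the change at the saddle point: C1, C2, C8 and O6 form the ring of reacting atoms there. The starting structure is `C[c:2]1[nH][c:1](=O)[o:6][c:8]1O`, and the end structure is `C[C@@:2]1([C:8](O)=[O:6])N[C:1]1=O`.

B: Read it off for me. What is bonded to what at the start?

A: C1 is the carbonyl carbon, held between the ring nitrogen and O6. O6 links C1 to C8, which bears the hydroxyl group. C8 is joined to C2, the carbon with the methyl group, and C2 is joined to the nitrogen.

B: And at the end?

A: C1-O6 breaks. C1-C2 forms, so C1, C2 and the nitrogen make a three-membered ring in the drawn end structure. C8 leaves the ring and stays on C2 as the carbon of a carboxylic acid group. C8-O6 rises to a double bond, and C2-C8 drops to a single bond.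

B: The geometries came from where?

A: The saddle point and the minima on both sides of it were optimised at B3LYP-D3(BJ)/def2-SVP. Every other level is a single point on those structures.

B: Then the open questions are plain. How high is the climb? How much does the value move when the level changes while the structures stay?

A: A convention before any energy: what follows is electronic energy at B3LYP-D3(BJ)/def2-SVP in the gas phase wherever nothing else is named, with each barrier counted from the minimum at the reactant end of the path.

B: Shifts before barriers, please. Begin with the level nearest in name.

A: As the calculation gives it, going from B3LYP-D3(BJ)/def2-SVP to B3LYP/def2-SVP//B3LYP-D3(BJ)/def2-SVP, in electronic energy in the gas phase, moves the barrier, counted from the minimum at the reactant end of the path, by 0.4 kcal/mol, which counts as about the same.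

B: Next, the two levels with the other basis set.

A: According to the calculation, going from B3LYP-D3(BJ)/def2-SVP to M06-2X/def2-TZVP//B3LYP-D3(BJ)/def2-SVP, in electronic energy in the gas phase, raises the barrier, counted from the minimum at the reactant end of the path, by 2.8 kcal/mol.

B: And the remaining one?

A: There the calculation finds that going from B3LYP-D3(BJ)/def2-SVP to ωB97M-V/def2-TZVP//B3LYP-D3(BJ)/def2-SVP, in electronic energy in the gas phase, moves the barrier, counted from the minimum at the reactant end of the path, by 0.3 kcal/mol, which counts as about the same.

B: Now the barriers themselves, in the same order of levels. What does each level give for the climb to this four-atom ring?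

A: By the calculation, keeping the structures of the saddle point and of the minima on both sides as B3LYP-D3(BJ)/def2-SVP gave them, the barrier in electronic energy above the minimum at the reactant end of the path in the gas phase is 48.9 kcal/mol at B3LYP-D3(BJ)/def2-SVP, 49.4 kcal/mol at B3LYP/def2-SVP, 51.7 kcal/mol at M06-2X/def2-TZVP and 49.2 kcal/mol at ωB97M-V/def2-TZVP.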